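`FC(F)[N+:4]([B-:5](F)(F)[CH2:2][CH:9]=[CH2:6])=[CH2:1]`

Let me start with the drawing. B5 carries two fluorines and an allyl chain, attached through C2. That chain runs C2, C9, C6, with its double bond at the C6 end. B5 is also bonded to N4. N4 holds a difluoromethyl group and a double bond to the methylene carbon C1. The formal charges are plus on N4 and minus on B5.

I write the step out: `FC(F)[N+:4]([B-:5](F)(F)[CH2:2][CH:9]=[CH2:6])=[CH2:1]>>FC(F)[N:4]([B:5](F)F)[CH2:1][CH2:6][CH:9]=[CH2:2]`.

The step drawn here, read from left to right, is a transfer of the allyl group from boron to the imine carbon within the adduct of an allylborane with an imine, over a ring of six, giving an aminoborane.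

I read the two sides. C6-C1 forms and C2-B5 breaks. C9-C2 rises to a double bond. C6-C9 drops to a single bond, and so does N4-C1. At the saddle point the reacting atoms form a ring of six atoms, a boat.

I take the structures from B3LYP-D3(BJ)/def2-SVP. The saddle point and the minima on both sides were optimised there, and every other level is a single point on those structures. How high is the barrier on these structures? What does each level give for it, and what for the reaction energy?

I fix the convention now: energies are given in electronic energy at B3LYP-D3(BJ)/def2-SVP in the gas phase and a barrier is counted from the reactant at its lowest located minimum, unless something else is named.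

At the geometry's own level, the step has a barrier of 5.0 kcal/mol above the reactant at its lowest located minimum, in electronic energy at B3LYP-D3(BJ)/def2-SVP in the gas phase. I keep the basis set and change the functional, and the calculation gives a barrier of 3.7 kcal/mol above the reactant at its lowest located minimum, in electronic energy at PBE0-D3(BJ)/def2-SVP//B3LYP-D3(BJ)/def2-SVP in the gas phase. I move on to a third level, which has a barrier of 7.0 kcal/mol above the reactant at its lowest located minimum, in electronic energy at M06-2X/6-31G(d)//B3LYP-D3(BJ)/def2-SVP in the gas phase. The same functional with the other basis set gives a barrier of 8.1 kcal/mol above the reactant at its lowest located minimum, in electronic energy at M06-2X/def2-TZVP//B3LYP-D3(BJ)/def2-SVP in the gas phase. My final level yields a barrier of 8.3 kcal/mol above the reactant at its lowest located minimum, in electronic energy at ωB97X-D/6-311+G(d,p)//B3LYP-D3(BJ)/def2-SVP in the gas phase.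

Now the reaction energies, in the same order. I start from a -35.8 kcal/mol reaction energy between the reactant and the product, each at its lowest located minimum, in electronic energy at B3LYP-D3(BJ)/def2-SVP in the gas phase. The level on the same basis set gives a -37.3 kcal/mol reaction energy between the reactant and the product, each at its lowest located minimum, in electronic energy at PBE0-D3(BJ)/def2-SVP//B3LYP-D3(BJ)/def2-SVP in the gas phase. The next level has a -37.3 kcal/mol reaction energy between the reactant and the product, each at its lowest located minimum, in electronic energy at M06-2X/6-31G(d)//B3LYP-D3(BJ)/def2-SVP in the gas phase. Its partner with the other basis set yields a -36.4 kcal/mol reaction energy between the reactant and the product, each at its lowest located minimum, in electronic energy at M06-2X/def2-TZVP//B3LYP-D3(BJ)/def2-SVP in the gas phase. I close this list with a -36.3 kcal/mol reaction energy between the reactant and the product, each at its lowest located minimum, in electronic energy at ωB97X-D/6-311+G(d,p)//B3LYP-D3(BJ)/def2-SVP in the gas phase.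

I return to the saddle point and set each barrier against the geometry's own level. I begin on the same basis set: with B3LYP-D3(BJ)/def2-SVP as the reference, PBE0-D3(BJ)/def2-SVP//B3LYP-D3(BJ)/def2-SVP gives a barrier, counted from the reactant at its lowest located minimum, that is 1.3 kcal/mol lower, in electronic energy in the gas phase. I take the next pair in turn: with B3LYP-D3(BJ)/def2-SVP as the reference, M06-2X/6-31G(d)//B3LYP-D3(BJ)/def2-SVP gives a barrier, counted from the reactant at its lowest located minimum, that is 2.0 kcal/mol higher, in electronic energy in the gas phase. For its partner, with B3LYP-D3(BJ)/def2-SVP as the reference, M06-2X/def2-TZVP//B3LYP-D3(BJ)/def2-SVP gives a barrier, counted from the reactant at its lowest located minimum, that is 3.1 kcal/mol higher, in electronic energy in the gas phase. That leaves one level: with B3LYP-D3(BJ)/def2-SVP as the reference, ωB97X-D/6-311+G(d,p)//B3LYP-D3(BJ)/def2-SVP gives a barrier, counted from the reactant at its lowest located minimum, that is 3.3 kcal/mol higher, in electronic energy in the gas phase.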